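The forecaster saw the structures of this step, the bonds that change, the level and the medium; it saw no number of the calculation. The step as drawn is `C[B:3](C)[C@@H:8]1[CH:1]=[CH:7][C:2](c2cccc(Cl)c2)=[CH:5]1>>C[B:3](C)[C@H:1]1[CH:8]=[CH:5][C:2](c2cccc(Cl)c2)=[CH:7]1`. A five-membered carbon ring holds C8, C1, C7, C2 and C5. In the reactant the boron atom B3 carries two methyl groups and stands on C8, the one ring carbon without a double bond. C2 bears a chlorophenyl group, and the ring double bonds are C1-C7 and C2-C5. In this step B3-C1 forms and B3-C8 breaks. In the drawing C1-C7 drops to a single bond, and C2-C5 drops to a single bond as well. C8-C5 rises to a double bond, and C7-C2 rises to a double bond.

The step drawn here, read from left to right, is a [1,5]-sigmatropic shift of a boryl group around a cyclopentadiene ring.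

The two sides of this step are mirror images of one molecule, which a drawing without stereo marks does not show: the step is degenerate.

The forecaster reasoned that the empty p orbital on boron would overlap with C8 and C1 at once. It pictured a bridged transition state with boron bonded about equally to both carbons. The forecaster concluded that a strong three-centre interaction and a good acceptor orbital on boron should keep the barrier beneath that of a carbon migration of the same type. It assumed that both partial bonds should be stretched alike from an ordinary boron-carbon single bond. The forecaster reasoned that reactant and product would have the same energy and that the transition state would be central.

The question for the calculation is now the height of the climb, and a convention comes before any energy: unless something else is named, an energy here is a free energy (low modes after Grimme, 1 M) at ωB97M-V/def2-TZVP on geometries from B3LYP-D3(BJ)/def2-SVP in the gas phase, and a barrier is counted from the reactant at its lowest located minimum. Across the step as a whole stands a reaction energy in free energy (low modes after Grimme, 1 M) between the separate, relaxed molecules of the two sides at ωB97M-V/def2-TZVP//B3LYP-D3(BJ)/def2-SVP in the gas phase that comes to 0.0 kcal/mol. The calculation gives a barrier of 4.5 kcal/mol in free energy (low modes after Grimme, 1 M) above the reactant at its lowest located minimum at ωB97M-V/def2-TZVP//B3LYP-D3(BJ)/def2-SVP in the gas phase. The blind forecast of 13.0 kcal/mol for the barrier in free energy (low modes after Grimme, 1 M) above the reactant at its lowest located minimum at ωB97M-V/def2-TZVP//B3LYP-D3(BJ)/def2-SVP in the gas phase came out 8.5 kcal/mol too high.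

Next come the two bonds to boron, beginning with the one that breaks. The path starts from B3-C8 measuring 1.62 Å at the reactant end of the path, and the saddle point has B3-C8 measuring 1.79 Å at the transition state. The forecast of 1.95 Å for B3-C8 came out 0.16 Å too long. On the product side the new bond appears as B3-C1 measuring 1.62 Å at the product end of the path, and the optimised structure at the saddle point has B3-C1 measuring 1.80 Å at the transition state. The forecast of 1.95 Å for B3-C1 came out 0.15 Å too long, which counts as a hit.

Lengths are one description of the saddle point, and the electrons give another. For this part of the discussion, charges are IAO charges and bond orders are Wiberg bond orders in the IAO basis, at B3LYP-D3(BJ)/def2-SVP. The migrating atom shows 0.35 e on B3 at the reactant end of the path and then 0.29 e on B3 at the transition state. The carbon it leaves shows -0.23 e on C8 at the reactant end of the path and then -0.19 e on C8 at the transition state. The carbon it reaches shows -0.14 e on C1 at the reactant end of the path and then -0.19 e on C1 at the transition state.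

How far have the bonds come at the saddle point? The bonds to boron show B3-C1 with a bond order of 0.52 and B3-C8 with a bond order of 0.52. In the ring the optimised structure has C8-C5 with a bond order of 1.30 and C1-C7 with a bond order of 1.30. The other pair of ring bonds comes to C7-C2 with a bond order of 1.39 and C2-C5 with a bond order of 1.39. Expressed as progress, B3-C1 stands at 53% of its change in bond order, and B3-C8 stands at 46% of its change in bond order. Over the pair, the two forming and breaking bonds have made 50% of their change in bond order on average, with a synchronicity of 0.93 at the transition state. As to where the saddle point lies on the path, the blind forecast that the transition state would be central holds: this is a central transition state.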